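In `CC(C)/[CH:7]=[S+:2]/[O-:1].C/[CH:8]=[CH:5]\c1ccoc1>>CC(C)[C@@H:7]1[S:2][O:1][C@@H:5](c2ccoc2)[C@H:8]1C`, the bonds to be made are C7-C8 and O1-C5, and none breaks. As drawn, from left to right, this step is a 1,3-dipolar cycloaddition of a sulfine (a thiocarbonyl oxide) to an alkene. This sulfine has two forms, and this step starts from the one with the larger group on carbon across from the oxygen; its barrier and reaction energy count from that form alone. In the sulfine `CC(C)/[CH:7]=[S+:2]/[O-:1]`, O1 carries a formal negative charge and S2 a formal positive charge, and S2 is joined to C7 by a double bond. C7 bears one hydrogen and an isopropyl group. The alkene `C/[CH:8]=[CH:5]\c1ccoc1` has its double bond between C8 and C5. C8 bears one hydrogen and a methyl group; C5 bears one hydrogen and a furan ring, attached through a ring carbon that is not bonded to the ring oxygen. As drawn, the methyl group and the furan ring stand on the same side of the double bond. C7-C8 joins the isopropyl-bearing carbon to the methyl-bearing carbon, and O1-C5 joins the terminal oxygen to the furan-bearing carbon. C7-S2 and C8-C5 each drop to a single bond. The product `CC(C)[C@@H:7]1[S:2][O:1][C@@H:5](c2ccoc2)[C@H:8]1C` holds a new saturated ring of five atoms, running S2, O1, C5, C8, C7, in which S2 is neutral and has only its two ring bonds. One level throughout, B3LYP-D3(BJ)/def2-SVP, gas phase, geometries and harmonic frequencies included; in this class two molecules meet at the saddle point; each barrier is taken from the separated molecules. The path computed for this step runs through the exo saddle point, though the endo one is lower in energy. Zero-point energy is what a molecule's vibrations keep at absolute zero; a barrier takes in its change from starting point to saddle point. +1.5 kcal/mol: that is the correction of this step, whose barrier is 8.8 kcal/mol in electronic energy and 10.3 kcal/mol with zero-point energy. +1.5 kcal/mol is the median correction over 491 of the class's steps, and +1.3 kcal/mol to +1.8 kcal/mol holds four in five of them; the step told here lies inside that range. To estimate a further step of this class, add 1.5 kcal/mol to its electronic barrier and expect to be within 0.3 kcal/mol, as for at least four in five counted steps. 8.8 kcal/mol plus 1.5 kcal/mol makes 10.3 kcal/mol; computed: 10.3 kcal/mol; the gap, 0.0 kcal/mol, lies inside the margin. A basis as small as def2-SVP describes oxidised sulfur poorly. B3LYP-D3(BJ)/def2-SVP puts this step's electronic barrier too low: on the same geometries ωB97M-V/def2-TZVP gives 20.4 kcal/mol.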